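`Cl[C:2]#[N+:6][O-:5].COC[CH:7]=[S:3]`

Chlorine sits on C2 of the nitrile oxide, and C7 of the thiocarbonyl partner carries one hydrogen and a methoxymethyl group, with a methylene carbon between C7 and the ether oxygen: `Cl[C:2]#[N+:6][O-:5].COC[CH:7]=[S:3]>>COC[C@@H:7]1[O:5][N:6]=[C:2](Cl)[S:3]1`.

The step drawn here, read from left to right, is a 1,3-dipolar cycloaddition of a nitrile oxide to a thiocarbonyl group.

What stands on each side? On the left are two open-chain molecules. In the nitrile oxide, C2 is triple-bonded to N6, which bears a formal plus charge, and N6 is bonded to O5, which bears a formal minus charge. In the thiocarbonyl partner, C7 is double-bonded to S3. On the right is one molecule with no formal charges, a five-membered ring of C7, O5, N6, C2 and S3.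

Which bonds differ? Two bonds form, C2-S3 and O5-C7. C2-N6 is a triple bond on the left and a double bond in the ring. S3-C7 drops to a single bond.

What marks C7 in the product? It carries both S3 and O5, and it is the ring's one stereocentre, drawn in a single configuration.

The energies are electronic, in the gas phase; each reaction energy is taken between the separate, relaxed molecules of the two sides; both levels are run on one set of geometries, from B3LYP-D3(BJ)/def2-SVP.

This step's reaction energy reads -51.3 kcal/mol at B3LYP-D3(BJ)/def2-SVP and -49.5 kcal/mol at B3LYP-D3(BJ)/def2-TZVP: the reaction energy shifts by +1.8 kcal/mol.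

For this class (71 counted steps), the median shift is +2.3 kcal/mol, with eight of ten between +1.0 kcal/mol and +3.2 kcal/mol; this step is among those counted and lies inside that span.

On a further step of the class, add 2.3 kcal/mol to the value at B3LYP-D3(BJ)/def2-SVP, and the result estimates its reaction energy at B3LYP-D3(BJ)/def2-TZVP, with a margin of 1.3 kcal/mol, that span's farthest reach from its median; what the margin covers is the shift's spread among the counted steps, not the error of either level.

On this step: -51.3 kcal/mol plus 2.3 kcal/mol gives -49.0 kcal/mol; the calculation at B3LYP-D3(BJ)/def2-TZVP has -49.5 kcal/mol, a gap of 0.5 kcal/mol, inside the margin. With the geometries unchanged, a better level, ωB97M-V/def2-TZVP, gives this step a reaction energy of -58.8 kcal/mol.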